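`C[c:8]1[n:1][n:9][c:11](-c2ccc(C(=O)NC[C@H]3NC[C@H](O)[C@H](O)[C@H]3O)cc2)[n:2][n:7]1.C1C[C@@H]2C[C@H]1[CH:6]=[CH:3]2`

At the transition state, which is the shorter, C11-C6 or C8-C3, and how high does the barrier lie?

The step as drawn: `C[c:8]1[n:1][n:9][c:11](-c2ccc(C(=O)NC[C@H]3NC[C@H](O)[C@H](O)[C@H]3O)cc2)[n:2][n:7]1.C1C[C@@H]2C[C@H]1[CH:6]=[CH:3]2>>C[C@@:8]12[N:1]=[N:9][C@@:11](c3ccc(C(=O)NC[C@H]4NC[C@H](O)[C@H](O)[C@H]4O)cc3)([N:2]=[N:7]1)[C@@H:6]1[C@H]3CC[C@H](C3)[C@H:3]21`.

Read left to right, the step is a cycloaddition of an alkene to a tetrazine, as far as the bicycle that still holds nitrogen.

Read the left side carefully. The substrate is a six-membered ring of C8, N1, N9, C11, N2 and N7, so four nitrogens and two carbons. C8 carries a methyl group. C11 carries a benzene ring, and para to C11 that ring holds an amide whose nitrogen is joined through a methylene group to a piperidine ring with three hydroxyl groups. The norbornene brings its double bond, C6-C3, inside a bicycle, with one hydrogen on each of these carbons.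

Now the right side. C11-C6 forms and C8-C3 forms. C6-C3 becomes single, N1-N9 and N2-N7 rise to double bonds, and in the product C8 and C11 each hold four single bonds.

Open questions for myself. C8 and C11 carry different groups: do the bonds at these carbons look alike at the transition state? Has the alkene bond changed there as well? Which partner gives up charge?

Convention for this page: GFN2-xTB provided the Wiberg bond orders and the charges. The energies and geometries were computed with a neural network potential named OrbMol v2. The potential was trained to match ωB97M-V/def2-TZVPD. Energies and geometries both carry a correction from a small network taught on like steps at the potential's target DFT level.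

Lengths come up next. C11-C6 at the saddle, 2.20 Å, is longer than C8-C3, 2.14 Å. For scale, the calculation shows C11-C6 at 1.56 Å at the path's product end, next to a C8-C3 distance of 1.55 Å in the path's last minimum.

Now bond orders: the new bonds carry a C11-C6 bond order of 0.26 at the saddle and a C8-C3 bond order of 0.30. Around C11 the ring has an N9-C11 bond order of 1.26 and a C11-N2 bond order of 1.22. Around C8 the numbers are a C8-N1 bond order of 1.25 and a C8-N7 bond order of 1.22. Between the alkene carbons the optimised structure has a C6-C3 bond order of 1.52. The nitrogen pairs of the ring show an N1-N9 bond order of 1.51 and an N2-N7 bond order of 1.56.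

On the charge question, the norbornene has given up electron density at the saddle point, and the substrate has taken up electron density at the transition state.

Now the energy.

Convention again, for later me: counting starts at the separated molecules, with gas-phase electronic energy.

How high, then? This step has an 8.6 kcal/mol barrier. The path started from one starting conformer.

And where does it finish? The step closes with a reaction energy that comes to -28.5 kcal/mol between the separated, relaxed molecules of both sides.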